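Consider first what the drawing itself supplies. In the nitrone `CC/[CH:2]=[N+:1](/C)[O-:6]`, C2 carries an ethyl group and one hydrogen and is doubly bonded to N1. N1 carries a methyl group and the formal positive charge, and its third neighbour, O6, carries the formal negative charge. C2 and O6 are the two ends of the three-atom unit, with N1 in the middle. In the alkene `CC(=O)[C:9](C)=[CH2:8]`, the two ends of the double bond differ: C8 is a methylene end with two hydrogens, while C9 carries a methyl group and an acetyl group and has no hydrogen. As drawn, C2 joins C8 and O6 joins C9, which gives `CC[C@H:2]1[N:1](C)[O:6][C@@:9](C)(C(C)=O)[CH2:8]1`. As drawn, from left to right, this step is a 1,3-dipolar cycloaddition of a nitrone to an alkene.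

Two bonds form, C2-C8 and O6-C9. C2-N1 drops to a single bond, and C8-C9 drops to a single bond. The ring in the product has five members, among them a nitrogen and an oxygen bonded to each other. The product as drawn also has one stereocentre at C2 and another at C9.

The drawing carries no energies and says nothing about the course of these changes. The calculation follows the exo, s-cis transition state, with the acetyl group as the reference for exo. Two conventions apply from here on: unless the sentence names something else, read every energy as electronic energy at B3LYP-D3(BJ)/def2-SVP in the gas phase and every barrier as measured from the complex of the two partners; bond orders are Wiberg bond orders in the IAO basis.

The atom pairs to watch are C2 with C8 and O6 with C9. 24% into the stretch of the path in which the bonds change, the electronic energy at B3LYP-D3(BJ)/def2-SVP in the gas phase stands at 11.0 kcal/mol above the complex of the two partners; C2-C8 is 2.40 Å long (bond order 0.17), O6-C9 is 2.46 Å long (0.10).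

Where on the path does the transition state lie? 46% of the stretch of the path in which the bonds change lies before the transition state. The calculation gives this transition state a 15.2 kcal/mol barrier at B3LYP-D3(BJ)/def2-SVP in the gas phase, in electronic energy, above the complex of the two partners. Beside it stands a 19.8 kcal/mol barrier at ωB97M-V/def2-TZVP//B3LYP-D3(BJ)/def2-SVP in the gas phase, in electronic energy, above the complex of the two partners.

Which of the two new bonds has come further at that saddle point? At the transition state, C2-C8 is further along than O6-C9. And how far have the bond changes come overall? Judged by how far the bond changes have come at the transition state, 38% on average (under 40% early, over 60% late), the transition state is early; the per cent of the stretch says where it lies on the way, which is another measure.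

Do C2-C8 and O6-C9 change together, or one after the other? Along the path C2-C8 changes before O6-C9. C2-C8 reaches half of its change at 47% of the stretch of the path in which the bonds change, and O6-C9 reaches half of its change at 65% of that stretch. The path has a single stage.

The next place to read is again the pair of new bonds, C2-C8 and O6-C9. 74% into the stretch of the path in which the bonds change, the electronic energy at B3LYP-D3(BJ)/def2-SVP in the gas phase stands at 3.9 kcal/mol above the complex of the two partners; C2-C8 is 1.66 Å long (bond order 0.87), O6-C9 is 1.98 Å long (0.56).

At 74% of that stretch the path is not yet at its end: the energy there lies 22.2 kcal/mol above the minimum at the product end of the path. The step as a whole comes to a reaction energy of -18.3 kcal/mol at B3LYP-D3(BJ)/def2-SVP in the gas phase, in electronic energy, between the minima at the two ends of the path.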